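Student: If I look at this five-membered ring with four heteroatoms in it, what happens along the path when it falls apart into two fragments?

Let us begin with what the drawing shows. The reactant is `[O:2]1[NH:6][O:7][CH2:9][NH:3]1`. Going round the ring, O2 is bonded to N6, N6 to O7, O7 to C9, C9 to N3, and N3 back to O2. C9 is a methylene group. N3 and N6 each carry one hydrogen. N6 sits between the two oxygen atoms, and N3 sits between the methylene carbon and O2. The products are `[NH:3]=[CH2:9]` and `[O-:2][NH+:6]=[O:7]`. To get there, C9-O7 breaks and N3-O2 breaks. C9-N3 rises to a double bond in the first fragment, and N6-O7 rises to a double bond in the second. The second fragment keeps N6 with its hydrogen and both oxygen atoms, drawn with a positive formal charge on N6 and a negative one on O2. The five reacting atoms are the ring atoms themselves.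

Before any number, here is how somebody who saw only the structures argued. The forecaster reasoned that N3-O2 joins two electronegative atoms with lone pairs and should therefore be the weaker of the two breaking bonds. It reasoned that C9-O7 is an ordinary, stronger carbon-oxygen bond. From this the forecaster expected N3-O2 to change before C9-O7, and it expected both to go within a single motion, in one stage. The forecaster thought that the charged three-atom fragment would be costly to build, so the transition state was expected to be late. The forecaster concluded that stretching the carbon-oxygen bond and building that fragment should cost a good deal of energy, and its guess for the barrier followed from that.

Now we walk the path. Two conventions come ahead of the numbers: the level is B3LYP-D3(BJ)/def2-SVP in the gas phase and the energies are given in electronic energy, unless something else is named; a barrier is counted from the minimum at the reactant end of the path. Likewise, by bond order is meant the Wiberg bond order in the IAO basis.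

Look at the two breaking bonds on the reactant side of the path: 24% into the stretch of the path in which the bonds change, the electronic energy at B3LYP-D3(BJ)/def2-SVP in the gas phase stands at 11.1 kcal/mol above the minimum at the reactant end of the path; C9-O7 is 1.57 Å long (bond order 0.79), N3-O2 is 1.81 Å long (0.67). The next thing to ask is where the top of the climb sits, and the calculation answers that the transition state lies at 35% of the stretch of the path in which the bonds change. For the height of that top it finds a barrier in electronic energy above the minimum at the reactant end of the path at B3LYP-D3(BJ)/def2-SVP in the gas phase that comes to 12.9 kcal/mol. Single-point energies on the same geometries give a barrier in electronic energy above the minimum at the reactant end of the path at ωB97M-V/def2-TZVP//B3LYP-D3(BJ)/def2-SVP in the gas phase that comes to 20.8 kcal/mol. On that height, the blind forecast of 32.0 kcal/mol for the barrier in electronic energy above the minimum at the reactant end of the path at B3LYP-D3(BJ)/def2-SVP in the gas phase lies 19.1 kcal/mol over the calculated value.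

The blind forecast that the transition state would be late does not hold: judged by how far the bond changes have come, the transition state is early.

Beyond the top, keep your eye on the same two distances and on what is left of their bond orders: 75% into the stretch of the path in which the bonds change, the electronic energy at B3LYP-D3(BJ)/def2-SVP in the gas phase stands at 6.7 kcal/mol below the minimum at the reactant end of the path; C9-O7 is 2.13 Å long (bond order 0.14), N3-O2 is 2.20 Å long (0.11).

How do the two cleavages relate to one another? At the top of the path, at the transition state, C9-O7 is less advanced than N3-O2. Followed over the whole stretch, N3-O2 is half changed at 35% of the stretch of the path in which the bonds change, while C9-O7 is half changed at 47% of that stretch. Concerning the sequence, the blind forecast that N3-O2 would change before C9-O7 along the path has the numbers leaning its way: they put N3-O2 ahead, though not by enough on every measure for a firm call. As to the shape of the path, the forecast that the path would run in one stage holds: along the path the bonds change in one stage.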